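`CC(C)(C)Oc1cc[c:5]([N:7]=[N+:1]=[N-:4])[n:8]c1`

Bonds to make and break here: N8-N4 forms, joining the pyridine ring nitrogen N8 to the terminal azide nitrogen N4, and nothing on the list breaks outright. That is the one new connection in the whole step. The rest is bond-order bookkeeping along the chain: C5-N7, drawn single in the azide, gains double-bond character, and N1-N4, drawn double at the azide's end, becomes a ring bond of the tetrazole.

The reactant is `CC(C)(C)Oc1ccc(N=[N+]=[N-])nc1`, with labels `CC(C)(C)Oc1cc[c:5]([N:7]=[N+:1]=[N-:4])[n:8]c1`. It is a pyridine ring with two substituents, an azide group and a tert-butoxy group. The azide hangs from C5 through N7, and the chain runs N7, N1, N4, with a formal plus on N1 and a formal minus on N4. C5 is the ring carbon directly bonded to the ring nitrogen N8, so the end of the chain and N8 belong to neighbouring ring positions. One molecule goes in and one comes out, so this is an isomerisation, and the new ring is built from atoms of the same molecule.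

The tert-butoxy group sits on neither of the reacting atoms. Its oxygen is attached to the ring carbon three bonds from C5 whichever way round you count, and a single hydrogen-bearing ring carbon separates that position from N8.

The product is `CC(C)(C)Oc1ccc2nnnn2c1`, with labels `CC(C)(C)Oc1cc[c:5]2[n:7][n:1][n:4][n:8]2c1`. It has a five-membered tetrazole ring fused to the six-membered ring, and as drawn it carries no formal charges. Going round the tetrazole: C5, N7, N1, N4, N8, and back to C5. The two rings share C5 and N8. The tert-butoxy group stays on its original carbon in the six-membered ring, one ring carbon away from N8.

A card of this reaction's class is counted over 53 reactions that we have computed ourselves, each with a path that joins its two ends; each is, as drawn, an azide-tetrazole ring closure; all of them start from a 2-azidopyridine with a group at position 5. The level is ωB97M-V/def2-TZVP//B3LYP-D3(BJ)/def2-SVP in the gas phase, the energies are electronic, and a barrier counts from the minimum at the reactant end of the path. The card's barriers have a median of 20.2 kcal/mol; eight of ten lie between 19.9 kcal/mol and 20.5 kcal/mol. With each member left out in turn, the median of the others misses its barrier by 0.2 kcal/mol on the mean and comes within two kcal/mol for 100% of them. Left out in its turn, this reaction is given 20.2 kcal/mol. The barrier from the calculation itself is 20.1 kcal/mol. Among the card's barriers this one lies inside the span that holds eight of ten. The estimate is 0.1 kcal/mol too high; this miss is about as large as the card's mean error, 0.2 kcal/mol. At the saddle point, for N8-N4 eight of ten of the card's reactions have 1.97 Å to 1.98 Å, the card estimates 1.98 Å, and the calculation gives 1.98 Å. By how far its bonds have changed, this is an early transition state.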